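`CC(C)[C:3](=[O:5])[CH:9](O)[NH:2]C`

The carbonyl carbon C3 carries an isopropyl group and is double-bonded to O5. Next to it stands C9, which bears one hydrogen, a hydroxyl group and the nitrogen N2. N2 in turn carries a methyl group and one hydrogen. In the reactant, C9 therefore holds both a nitrogen and an oxygen, and C3 holds O5 as its only bond to a heteroatom. The step as drawn is `CC(C)[C:3](=[O:5])[CH:9](O)[NH:2]C>>CC(C)[C:3]1([NH:2]C)[O:5][CH:9]1O`.

What has to change? Reading the two sides against each other, the N2-C3 bond forms and the C9-O5 bond forms, while the C9-N2 bond breaks. C3-O5 drops to a single bond. The methylamino group has thus moved from C9 to C3, and O5 now bridges C3 and C9. The product as drawn holds a three-membered ring with one oxygen in it. The isopropyl group stays on C3 and the hydroxyl group stays on C9.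

What would one expect from these structures? The forecaster reasoned that the amine nitrogen would be the best nucleophile present and C3 the best electrophile. It expected N2 to swing toward C3 and form the N2-C3 bond ahead of the C9-O5 bond. The forecaster pictured O5 gaining charge in that motion. It reasoned that O5 would only then have the drive to attack C9 and expel N2. The path should therefore run in two stages. The forecaster judged the product less stable than the reactant and expected a late transition state on that account. It thought a passage through a charge-separated region would be costly.

How does the molecule look while its bonds are changing? The distances to read are those around N2, which must pass from C9 to C3, and the gap between O5 and C9. For these distances, the bond orders are of Wiberg's kind, in the IAO basis. Likewise, barriers are counted from the minimum at the reactant end of the path; unless something else is named they are given in electronic energy, in the gas phase, at B3LYP-D3(BJ)/def2-SVP. In the calculation, at 49% of the stretch of the path in which the bonds change the electronic energy at B3LYP-D3(BJ)/def2-SVP in the gas phase is 62.3 kcal/mol above the minimum at the reactant end of the path, with N2-C3 at 1.55 Å (bond order 0.76), C9-O5 at 2.26 Å (0.18), C9-N2 at 2.07 Å (0.43).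

Where on this stretch does the summit stand, and how high is it? The transition state lies at 56% of the stretch of the path in which the bonds change. The calculation assigns this saddle point a barrier in electronic energy above the minimum at the reactant end of the path at B3LYP-D3(BJ)/def2-SVP in the gas phase that comes to 63.1 kcal/mol. Beside it stands a barrier in electronic energy above the minimum at the reactant end of the path at ωB97M-V/def2-TZVP//B3LYP-D3(BJ)/def2-SVP in the gas phase that comes to 65.0 kcal/mol. On the height of the climb, the blind forecast of 45.0 kcal/mol for the barrier in electronic energy above the minimum at the reactant end of the path at B3LYP-D3(BJ)/def2-SVP in the gas phase was 18.1 kcal/mol too low. As for the place of the saddle point, the blind forecast that the transition state would be late does not hold: judged by how far the bond changes have come, the transition state is central.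

Do the bonds change together or one after the other? Each of the three bonds can be dated along the stretch, and the dates can be read one by one. N2-C3 reaches half of its change at 33% of the stretch of the path in which the bonds change. C9-N2 reaches half of its change at 44% of that stretch. C9-O5 reaches half of its change at 73% of that stretch. The two bonds at C9 can also be set side by side. Along the path C9-O5 lags behind C9-N2. At the saddle point itself the same pair can be compared: at the transition state, C9-N2 is further along than C9-O5. Turning to the sequence of the two new bonds, the blind forecast that N2-C3 would change before C9-O5 along the path holds: along the path N2-C3 changes before C9-O5. The forecast that the path would run in two stages does not hold: the path runs in one stage.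

What remains to be seen beyond the saddle point? The place to look is the contact between O5 and C9, where the new ring closes. Next on the path, at 99% of the stretch of the path in which the bonds change the electronic energy at B3LYP-D3(BJ)/def2-SVP in the gas phase is 35.5 kcal/mol above the minimum at the reactant end of the path, with N2-C3 at 1.44 Å (bond order 0.98), C9-O5 at 1.60 Å (0.80), C9-N2 at 2.37 Å (0.02). The point at 99% of that stretch is not the path's end: its energy stands 11.6 kcal/mol above the minimum at the product end of the path. The step has a reaction energy of 23.9 kcal/mol in electronic energy between the minima at the two ends of the path at B3LYP-D3(BJ)/def2-SVP in the gas phase.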